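In `C[c:9]1[n:7][cH:8][cH:4][n:2][n:11]1` the ring carbon C9 carries a methyl group and has the nitrogens N7 and N11 as its ring neighbours. The ring carbon C4 carries a hydrogen, and its ring neighbours are C8 and N2. Two ring atoms lie between C9 and C4 on either path around the six-membered ring: N7 and C8 on one, N11 and N2 on the other. In `C=CC[CH:1]=[CH2:10]` the double bond C1-C10 has a methylene end at C10, while C1 carries a hydrogen and an allyl group.

What do the drawn structures make of these atoms? The product is `C=CC[C@H:1]1[C@@:9]2(C)[N:7]=[CH:8][C@H:4]([N:2]=[N:11]2)[CH2:10]1`. Two bonds form, C9-C1 and C4-C10, and C1-C10 drops to a single bond. C1 and C10 now bridge C9 and C4. In the product N7-C8 and N11-N2 are drawn as double bonds, while C9-N7, C9-N11, N2-C4 and C8-C4 are drawn as single bonds. The double bond at the far end of the allyl group stays as drawn.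

As drawn, from left to right, this step is a Diels-Alder reaction of an azine with an alkene.

The saddle point and the minima on both sides were optimised at B3LYP-D3(BJ)/def2-SVP, and every other level here is a single point on those geometries. What does each of those levels do to the barrier, how high is the barrier at each, and what reaction energy goes with it? Those questions stay open until each level has been taken in turn.

Energies are given in electronic energy at B3LYP-D3(BJ)/def2-SVP in the gas phase, unless something else is named, and a barrier is counted from the separated molecules.

What happens at M06-2X/6-31G(d)? In the calculation, set against B3LYP-D3(BJ)/def2-SVP, M06-2X/6-31G(d)//B3LYP-D3(BJ)/def2-SVP moves the barrier, counted from the separated molecules, by 0.4 kcal/mol, which counts as about the same, both in electronic energy in the gas phase.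

What happens at PBE0-D3(BJ)/def2-SVP? Here, set against B3LYP-D3(BJ)/def2-SVP, PBE0-D3(BJ)/def2-SVP//B3LYP-D3(BJ)/def2-SVP lowers the barrier, counted from the separated molecules, by 3.4 kcal/mol, both in electronic energy in the gas phase.

What happens at ωB97X-D/def2-SVP? On the same geometries, set against B3LYP-D3(BJ)/def2-SVP, ωB97X-D/def2-SVP//B3LYP-D3(BJ)/def2-SVP raises the barrier, counted from the separated molecules, by 2.5 kcal/mol, both in electronic energy in the gas phase.

What happens at ωB97X-D/def2-TZVP? Once again on those geometries, set against B3LYP-D3(BJ)/def2-SVP, ωB97X-D/def2-TZVP//B3LYP-D3(BJ)/def2-SVP raises the barrier, counted from the separated molecules, by 6.1 kcal/mol, both in electronic energy in the gas phase.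

How high, then, is the barrier at each level? As computed, with the saddle point and the minima on both sides kept as optimised at B3LYP-D3(BJ)/def2-SVP, the barrier in electronic energy above the separated molecules in the gas phase comes to 16.7 kcal/mol at B3LYP-D3(BJ)/def2-SVP, 16.4 kcal/mol at M06-2X/6-31G(d), 13.3 kcal/mol at PBE0-D3(BJ)/def2-SVP, 19.3 kcal/mol at ωB97X-D/def2-SVP and 22.8 kcal/mol at ωB97X-D/def2-TZVP.

Now the reaction energies: what separates the two sides of the drawn equation at each level, taken in the same order? The level of the geometry gives a reaction energy of -15.4 kcal/mol in electronic energy between the separate, relaxed molecules of the two sides at B3LYP-D3(BJ)/def2-SVP in the gas phase. Next comes a reaction energy of -22.1 kcal/mol in electronic energy between the separate, relaxed molecules of the two sides at M06-2X/6-31G(d)//B3LYP-D3(BJ)/def2-SVP in the gas phase. After that stands a reaction energy of -24.5 kcal/mol in electronic energy between the separate, relaxed molecules of the two sides at PBE0-D3(BJ)/def2-SVP//B3LYP-D3(BJ)/def2-SVP in the gas phase. The fourth entry is a reaction energy of -21.1 kcal/mol in electronic energy between the separate, relaxed molecules of the two sides at ωB97X-D/def2-SVP//B3LYP-D3(BJ)/def2-SVP in the gas phase. The calculation closes with a reaction energy of -15.8 kcal/mol in electronic energy between the separate, relaxed molecules of the two sides at ωB97X-D/def2-TZVP//B3LYP-D3(BJ)/def2-SVP in the gas phase.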